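`C[C:8]1=[CH:2][S:4][C@H:3]1C1CC1>>C/[C:8]([CH:2]=[S:4])=[CH:3]\C1CC1`

`CC(C)O[C@@H:3]1[C:8](C)=[CH:2][S:4]1>>CC(C)O/[CH:3]=[C:8](\C)[CH:2]=[S:4]`

Each of the two reactions drawn here, read from left to right, is a four-electron ring opening of a 2H-thiete.

The single change between the two structures is the group on C3: a cyclopropyl ring in the cyclopropyl member, an isopropoxy group bound through its oxygen in the isopropoxy member. That group stands directly on a reacting atom, C3, the carbon that loses its bond to sulfur. Each reactant is a four-membered ring of S4, C2, C8 and C3, with a double bond between C2 and C8, a methyl group on C8 and one hydrogen each on C2 and C3. In both reactions one bond breaks, S4-C3, and none forms. S4-C2 rises to a double bond, C8-C3 rises to a double bond, and C2-C8 drops to a single bond. Each product is an open chain: a thioaldehyde end at C2 and S4, joined through C8, which keeps its methyl group, to the alkene carbon C3, which keeps the varied group.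

Both members' barriers are counted from the reactant at its lowest located minimum; no structure is optimised anew for either level: the geometries are those of B3LYP-D3(BJ)/def2-SVP; the kind of energy and the medium stay the same throughout: electronic energy, in the gas phase; no lower barrier is named where the two lie within 1.0 kcal/mol. The cyclopropyl member comes to a barrier of 19.5 kcal/mol at B3LYP-D3(BJ)/def2-SVP, the isopropoxy member to one of 8.8 kcal/mol: the two lie 10.7 kcal/mol apart, and the isopropoxy member has the lower barrier. At B3LYP-D3(BJ)/def2-TZVP, the cyclopropyl member has a barrier of 18.9 kcal/mol and the isopropoxy member one of 9.1 kcal/mol: the two lie 9.8 kcal/mol apart, and the isopropoxy member has the lower barrier. The barriers move by -0.6 kcal/mol for the cyclopropyl member and by +0.3 kcal/mol for the isopropoxy member between B3LYP-D3(BJ)/def2-SVP and B3LYP-D3(BJ)/def2-TZVP: the gap (the isopropoxy member's barrier less the cyclopropyl member's) goes from -10.7 kcal/mol to -9.8 kcal/mol and so moves by 0.9 kcal/mol. Taking the counted pairs of the class together, 54 pairs of 45 reactions, 0.3 kcal/mol is the median size of a barrier's move and 0.3 kcal/mol that of a gap's; eight of ten gaps move by 0.6 kcal/mol or less; among the 37 pairs with a called gap at B3LYP-D3(BJ)/def2-SVP the order is the same at B3LYP-D3(BJ)/def2-TZVP for 34, the other way round for none and too close to call for 3; this pair is among those counted. As for a further pair of this class, the gap at B3LYP-D3(BJ)/def2-SVP stands for the gap at B3LYP-D3(BJ)/def2-TZVP, give or take 0.6 kcal/mol in eight cases of ten; the barriers themselves move no further in this class: 0.3 kcal/mol in the median against 0.3 kcal/mol; none of these numbers says how accurate either level is. The gap of this pair moves by 0.9 kcal/mol, which lies beyond the 0.6 kcal/mol of eight in ten; and the order stands: the lower barrier is the isopropoxy member's at B3LYP-D3(BJ)/def2-SVP and at B3LYP-D3(BJ)/def2-TZVP.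

How often such an estimate holds was counted on some computed cases of the class; for further cases it may hold less often.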